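The groups at the reacting atoms can be read off the structures as drawn: `C[c:1]1[cH:3][cH:6]oc(=O)[cH:9]1.FC(F)(F)[C:7]#[CH:4]>>C[C:1]1=[CH:3][C@H:6]2OC(=O)[C@@H:9]1[C:7](C(F)(F)F)=[CH:4]2`. The step drawn here, read from left to right, is a Diels-Alder reaction of a 2-pyrone with an alkyne. The pyrone `C[c:1]1[cH:3][cH:6]oc(=O)[cH:9]1` is a six-membered ring of five carbons and one oxygen, and its reacting ends are C6 and C9. C6 carries a hydrogen and is bonded to the ring oxygen. C9 carries a hydrogen and is bonded to the ring's carbonyl carbon. Between these two ends stand C3, a carbon with a hydrogen next to C6, and C1, the carbon with the methyl group next to C9. In the alkyne `[CH:4]#[C:7]C(F)(F)F`, C7 bears the trifluoromethyl group and C4 bears a hydrogen. Two bonds form: C9-C7 joins the carbon beside the carbonyl group to the carbon with the trifluoromethyl group, and C6-C4 joins the carbon beside the ring oxygen to the alkyne's hydrogen-bearing carbon. C1-C3 rises to a double bond. C9-C1 drops to a single bond, and C3-C6 drops to a single bond. C7-C4, triple in the alkyne, is a double bond in the product `C[C:1]1=[CH:3][C@@H:6]2[CH:4]=[C:7](C(F)(F)F)[C@H:9]1C(=O)O2`, where C6 and C9 are joined by three bridges of two atoms each. The zero of every barrier is the separated molecules; barriers are told in electronic energy, at B3LYP-D3(BJ)/def2-SVP; no structure was relaxed in a solvent model: each such model acts on the gas-phase geometries as they are. From the gas phase to a conductor-like polarizable continuum model of toluene this step's barrier goes from 15.6 kcal/mol to 16.0 kcal/mol: a change of +0.4 kcal/mol. With 389 steps of this class counted, the shifts centre on a median of +0.7 kcal/mol, with eight of ten inside +0.3 kcal/mol to +1.2 kcal/mol; this step belongs to those counted and lies within that span. Where a further step of this class comes in, the barrier in the conductor-like model of toluene is estimated as the one in the gas phase plus 0.7 kcal/mol, the margin being 0.5 kcal/mol, the span's greatest distance from the median; the margin tells how well the one medium's barrier can stand in for the other's, nothing on the continuum model's accuracy; with 0.5 kcal/mol of margin on 0.7 kcal/mol, eight cases of ten share the sign of the shift, while its size runs from +0.3 kcal/mol to +1.2 kcal/mol. Worked through for this step, 15.6 kcal/mol plus 0.7 kcal/mol equals 16.3 kcal/mol; in the conductor-like model of toluene the calculation finds 16.0 kcal/mol; the gap, 0.3 kcal/mol, lies inside the margin; without the 0.7 kcal/mol of the rule the gap is 0.4 kcal/mol.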